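How do this azimine and this alkyne join, and how far apart do two calculations place the barrier of their step?

Start with what is attached to the atoms that react. A methoxycarbonyl group sits on one end of a chain of three nitrogens, a methyl group sits on the other end, and a second methyl group sits on the central nitrogen. The alkyne carries an oxazole on one carbon and a hydrogen on the other. The reaction as drawn is `COC(=O)[N-:4]/[N+:1](C)=[N:5]/C.c1coc([C:7]#[CH:6])n1>>COC(=O)[N:4]1[N:1](C)[N:5](C)[C:7](c2ncco2)=[CH:6]1`. The step drawn here, read from left to right, is a 1,3-dipolar cycloaddition of an azimine to an alkyne.

Now take each molecule slowly. The azimine is `C/[N:5]=[N+:1](\C)[N-:4]C(=O)OC`. N1 stands at the centre of the chain and carries a formal positive charge. N4 bears the methoxycarbonyl group and a formal negative charge, and a single bond joins it to N1. N5 bears its methyl group, and a double bond joins it to N1. The alkyne is `[CH:6]#[C:7]c1ncco1`, with the triple bond C7-C6. C7 bears the oxazole, attached at the ring carbon between the ring oxygen and the ring nitrogen. C6 is the terminal carbon and bears one hydrogen.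

The ends of the azimine chain bond to the two alkyne carbons. Two bonds form, N5-C7 and N4-C6. N5-N1 drops to a single bond, and C7-C6 drops to a double bond. The product `COC(=O)[N:4]1[CH:6]=[C:7](c2ncco2)[N:5](C)[N:1]1C` holds a new ring of five atoms, three nitrogens and two carbons, and is drawn with no formal charges. In that ring N4 bears the methoxycarbonyl group, N1 and N5 bear their methyl groups, C7 bears the oxazole and C6 bears its hydrogen.

The geometries come from B3LYP-D3(BJ)/def2-SVP; the barriers, electronic energies in the gas phase, count from the complex of the two partners. Counted from the separated molecules this step's barrier at B3LYP-D3(BJ)/def2-SVP is 0.5 kcal/mol: the two first bind to a complex 12.5 kcal/mol below them, and it is from that complex that the climb to the saddle point starts; so the barriers here count from it. The depth of the complex is no sharp number here: in a double-zeta basis close partners borrow each other's basis functions, and that lowers both the complex and the transition state by a few kcal/mol against the separated molecules. This step's barrier is 13.0 kcal/mol at B3LYP-D3(BJ)/def2-SVP and 17.7 kcal/mol at ωB97M-V/def2-TZVP: it moves by +4.7 kcal/mol. That move has a median of +3.1 kcal/mol in its class (304 steps computed alike) and runs from +1.9 kcal/mol to +4.6 kcal/mol in eight of ten: this step lies over the upper end of that span. What to allow for on a next step of this class computed alike: 1.5 kcal/mol around the barrier at B3LYP-D3(BJ)/def2-SVP with the class's median added, as in eight of ten or more of these steps. For this step the sum is 16.1 kcal/mol and the barrier at ωB97M-V/def2-TZVP 17.7 kcal/mol: 1.6 kcal/mol apart, outside the allowance; taken as it is, the barrier at B3LYP-D3(BJ)/def2-SVP misses that at ωB97M-V/def2-TZVP by 4.7 kcal/mol; this step is one of the 304 steps counted.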